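`CC1(O)[NH:3][CH:8]1[OH:1].[CH2:4]=[CH2:5]`

Six atoms make up the ring in which the bonds change at the saddle point: O1, H1, C4, C5, N3 and C8. Two molecules bring them in. One is `CC1(O)[NH:3][CH:8]1[OH:1]`, a three-membered ring holding a nitrogen, with a hydroxyl group on each of its two carbons and a methyl group on one of them. The other is ethylene, `[CH2:4]=[CH2:5]`.

Reading the drawn structures from left to right tells what has to happen. The hydroxyl hydrogen H1 leaves its oxygen, so O1-H1 breaks, and it lands on one end of the ethylene, where C4-H1 forms. The other end of the ethylene takes the nitrogen, and C5-N3 forms. The small ring opens as N3-C8 breaks. C8-O1 rises to a double bond, which leaves an aldehyde, and C5-C4 drops to a single bond, which leaves an ethyl group on nitrogen. The product is `CCNC(C)(O)C=O`.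

For somebody planning chemistry around a step like this, the plain questions are these. How high is the climb to that saddle point? And how much does the answer move when the same structures are handed to another level?

A convention comes before any energy: energies are given in electronic energy at B3LYP-D3(BJ)/def2-SVP in the gas phase, unless something else is named, and a barrier is counted from the separated molecules.

The shifts come before the barriers. The dispersion term is taken by itself: at B3LYP-D3(BJ)/def2-SVP, in electronic energy, the D3(BJ) dispersion term lowers the barrier, counted from the separated molecules, by 5.2 kcal/mol. Going on to the next level, in electronic energy in the gas phase, the change from B3LYP-D3(BJ)/def2-SVP to M06-2X/def2-TZVP//B3LYP-D3(BJ)/def2-SVP raises the barrier, counted from the separated molecules, by 12.4 kcal/mol. For the remaining level, in electronic energy in the gas phase, the change from B3LYP-D3(BJ)/def2-SVP to ωB97M-V/def2-TZVP//B3LYP-D3(BJ)/def2-SVP raises the barrier, counted from the separated molecules, by 10.0 kcal/mol.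

Now the barriers themselves, beginning with the level of the geometry, where the calculation finds a barrier in electronic energy above the separated molecules at B3LYP-D3(BJ)/def2-SVP in the gas phase that comes to 35.2 kcal/mol. With the dispersion term left out, the climb is a barrier in electronic energy above the separated molecules at B3LYP/def2-SVP//B3LYP-D3(BJ)/def2-SVP in the gas phase that comes to 40.4 kcal/mol. The third level yields a barrier in electronic energy above the separated molecules at M06-2X/def2-TZVP//B3LYP-D3(BJ)/def2-SVP in the gas phase that comes to 47.7 kcal/mol. The fourth level has a barrier in electronic energy above the separated molecules at ωB97M-V/def2-TZVP//B3LYP-D3(BJ)/def2-SVP in the gas phase that comes to 45.2 kcal/mol.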